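I start with what the forecaster had in front of it. It had the drawn structures, the bonds that change, the level and the medium. It had no energy, no distance and no bond order from the calculation. Those stay closed for a moment, and I read the drawing as it did.

The step as drawn is `c1coc([C:9]2=[CH:4][C@H:5]([B:2]3OCCO3)[CH:8]=[CH:7]2)c1>>c1coc([C:9]2=[CH:7][C@@H:8]([B:2]3OCCO3)[CH:5]=[CH:4]2)c1`.

The core is a five-membered carbon ring. C5 and C8 are neighbours in that ring. The furyl group stands on C9. On the left, B2 sits on C5, and B2 carries the two oxygens of its own ring. On the right, B2 sits on C8. So B2-C5 breaks and B2-C8 forms. The double bonds move as well. C5-C4 rises to a double bond, and C7-C9 rises to a double bond. C8-C7 drops to a single bond, and C9-C4 drops to a single bond.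

As drawn, from left to right, this step is a [1,5]-sigmatropic shift of a boryl group around a cyclopentadiene ring.

The two sides of this step are mirror images of one molecule, which a drawing without stereo marks does not show: the step is degenerate.

Now I follow the forecaster. The forecaster pictured boron in a bridging arrangement, with its empty p orbital reaching C5 and C8 at once. The forecaster reasoned that the barrier should depend on how well boron can hold both carbons. It reasoned that the two oxygens donate into the p orbital and make the bridging less favourable. The forecaster argued that the ring should suit the shift, with the departing and arriving carbons held close together. It expected the furyl group on C9 to help by stabilizing the partial charge on the ring. The forecaster weighed these effects and guessed a value for the barrier in free energy. The forecaster expected both partial boron-carbon bonds to be stretched past a normal single bond. It guessed one and the same length for the two. The forecaster reasoned that reactant and product are the same compound, so the transition state should lie at the midpoint of the path. It concluded that the transition state should be central.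

I turn to the calculation, and I take the energy first. The level is ωB97M-V/def2-TZVP//B3LYP-D3(BJ)/def2-SVP in the gas phase, the energies are given in free energy (low modes after Grimme, 1 atm) and a barrier is counted from the reactant at its lowest located minimum, unless something else is named.

The two ends of the step are linked by a reaction energy of 0.0 kcal/mol in free energy (low modes after Grimme, 1 atm) between the reactant and the product, each at its lowest located minimum at ωB97M-V/def2-TZVP//B3LYP-D3(BJ)/def2-SVP in the gas phase.

Between those ends stands a barrier that comes to 14.4 kcal/mol in free energy (low modes after Grimme, 1 atm) above the reactant at its lowest located minimum at ωB97M-V/def2-TZVP//B3LYP-D3(BJ)/def2-SVP in the gas phase. The blind forecast of 14.0 kcal/mol for the barrier in free energy (low modes after Grimme, 1 atm) above the reactant at its lowest located minimum at ωB97M-V/def2-TZVP//B3LYP-D3(BJ)/def2-SVP in the gas phase came out 0.4 kcal/mol too low, which counts as a hit.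

What does the path look like? The path runs in one stage, and the transition state has a single imaginary frequency of 395i cm-1.

Next come the distances, and I begin with the bond that breaks. The optimised reactant has a B2-C5 distance of 1.58 Å at the reactant end of the path. The saddle of the path has a B2-C5 distance of 1.77 Å at the transition state. The forecast of 1.97 Å for B2-C5 came out 0.20 Å too long.

Then I take the bond that forms. The product has a B2-C8 distance of 1.58 Å at the product end of the path. The saddle of the path has a B2-C8 distance of 1.77 Å at the transition state. The forecast of 1.97 Å for B2-C8 came out 0.20 Å too long.

I want one more measure of the electrons. The bond orders are of Wiberg's kind, in the IAO basis and the charges are IAO charges, at B3LYP-D3(BJ)/def2-SVP.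

The reactant end carries B2 with a charge of 0.50 e at the reactant end of the path, C5 with a charge of -0.26 e and C8 with a charge of -0.14 e. The transition state carries B2 with a charge of 0.50 e at the transition state, C5 with a charge of -0.20 e and C8 with a charge of -0.20 e.

Now the ring. The transition state has a bond order of 1.32 for C5-C4 and a bond order of 1.39 for C7-C9. It also has a bond order of 1.30 for C8-C7 and a bond order of 1.38 for C9-C4.

Last I ask how far the two boron bonds have come. The calculation has a bond order of 0.52 for B2-C8 and a bond order of 0.50 for B2-C5. B2-C8 has made 55% of its change in bond order, and B2-C5 has made 46% of its change in bond order. On average the two forming and breaking bonds stand at 51% of their change in bond order. The same point has a synchronicity of 0.91 at the transition state. The blind forecast that the transition state would be central holds: the transition state is central.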